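`C=C[N:5](O)[CH2:9][O:3][CH:8]=C`

The ring in which the bonds change has four atoms at the saddle point, N5, C9, O3 and C8, and the step is drawn as `C=C[N:5](O)[CH2:9][O:3][CH:8]=C>>[O:3]=[CH2:9].C=C[N:5](O)[CH:8]=C`. The steps of one class all share one pattern of changing bonds between the same elements; in this step a carbon-nitrogen bond forms, a carbon-nitrogen bond breaks, a carbon-oxygen bond breaks and a carbon-oxygen single bond becomes a double bond; the members are steps that start from one molecule, taken from two public data sets and computed anew. Membership goes by the changing bonds and by which of them share an atom, not by what else the molecule bears; the largest member has 10 non-hydrogen atoms. The reactant `C=[CH:8][O:3][CH2:9][N:5](O)C=C` is one open chain with no ring as drawn. At its centre stands the methylene carbon C9, which bears two hydrogens and links the nitrogen N5 to the ether oxygen O3. Besides C9, N5 carries a hydroxyl group and a vinyl group. Besides C9, O3 carries C8, the inner carbon of a second vinyl group, with one hydrogen and a double bond to a terminal methylene. In the step, N5-C8 forms, C8-O3 breaks and C9-N5 breaks. C9-O3 rises to a double bond. The one molecule gives two: formaldehyde `[CH2:9]=[O:3]`, whose carbon C9 now bears O3 as a carbonyl oxygen, and `C=C[N:5](O)[CH:8]=C`, a hydroxylamine in which N5 bears the vinyl carbon C8 in the place of C9. In this class one molecule passes through the saddle point; its barriers here are measured from the minimum at the reactant end of the path, at B3LYP-D3(BJ)/def2-SVP, gas phase, on that level's own geometries and harmonic frequencies. No vibration is ever at rest; what all of them keep at absolute zero is the zero-point energy, and its change enters the barrier. A correction of -2.1 kcal/mol leads from this step's barrier of 64.4 kcal/mol in electronic energy to 62.3 kcal/mol with zero-point energy. Among 123 steps of this class the correction runs from -2.9 kcal/mol to -1.2 kcal/mol in four cases of five, with -1.9 kcal/mol as its median; the step told here lies inside that range. With only the electronic barrier of a further step in hand: take off 1.9 kcal/mol, keep 1.0 kcal/mol as margin; at least four of five counted steps lay inside. Tried on this step: 64.4 kcal/mol with 1.9 kcal/mol taken off comes to 62.5 kcal/mol; the calculation gives 62.3 kcal/mol: 0.2 kcal/mol off, inside the margin.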